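Which bonds have to be made and which have to be broken, and between which labelled atoms? Read them off the reaction as drawn: `C/[N+:4]([O-:8])=[CH:6]/c1ccc(F)cc1.CC(=O)[C:5]#[CH:3]>>CC(=O)[C:5]1=[CH:3][C@@H:6](c2ccc(F)cc2)[N:4](C)[O:8]1`. The step drawn here, read from left to right, is a 1,3-dipolar cycloaddition of a nitrone to an alkyne.

Two bonds form, C6-C3 and O8-C5. And what has to give way? No bond breaks outright: C6-N4 drops to a single bond, and C3-C5 drops from a triple to a double bond.

Now take the two molecules in turn. What do you see in the nitrone? N4 carries a methyl group and a formal positive charge. It is joined by a double bond to C6 and by a single bond to O8, and O8 carries a formal negative charge. C6, the carbon end of this unit, bears one hydrogen and a para-fluorophenyl group.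

What about the alkyne? It is a terminal one. C3 bears one hydrogen, and C5 bears an acetyl group, joined through its carbonyl carbon. The two ends of the triple bond are therefore different, and you have to ask which end meets which atom of the nitrone. As drawn, the hydrogen-bearing C3 bonds to C6, and the acetyl-bearing C5 bonds to O8.

What is new in the product? It has a neutral five-membered ring of O8, N4, C6, C3 and C5, with the remaining double bond between C3 and C5. C6 is now a stereocentre, and neither N4 nor O8 carries a formal charge.

The geometries come from B3LYP-D3(BJ)/def2-SVP; the barriers, electronic energies in the gas phase, count from the separated molecules. This step's barrier reads 6.5 kcal/mol at B3LYP-D3(BJ)/def2-SVP and 11.4 kcal/mol at ωB97M-V/def2-TZVP, a move by +4.9 kcal/mol. The class's own record, 194 steps computed alike: a median move of +4.8 kcal/mol, eight of ten from +3.5 kcal/mol to +5.6 kcal/mol: this step lies inside that span. What to allow for on a next step of this class computed alike: 1.3 kcal/mol around the barrier at B3LYP-D3(BJ)/def2-SVP with the class's median added, as in eight of ten or more of these steps. On this step itself 6.5 kcal/mol with the median added gives 11.3 kcal/mol, 0.1 kcal/mol from the 11.4 kcal/mol at ωB97M-V/def2-TZVP: within that allowance.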